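How high is the barrier for `CO[C:4](=[O:2])[N-:9][N+:7]#[C:5]c1ccccc1>>CO[c:4]1[o:2][c:5](-c2ccccc2)[n:7][n:9]1`, and how much does that number differ from one level of theory to another?

Start with the bonds. C5-O2 is the new bond, and as drawn no bond has to break. C5 is the carbon that carries the phenyl ring, and O2 is the carbonyl oxygen on C4. The chain between them runs through N7 and N9, and closing C5-O2 turns that chain into a ring. Other drawn bonds change as well. C4-O2 drops to a single bond, and N9-C4 rises to a double bond. C5-N7 is triple on the left and double in the ring. The reactant carries a negative charge on N9 and a positive charge on N7, and the product as drawn carries neither. The ring of the product has five members: one oxygen, two nitrogens and two carbons. The step drawn here, read from left to right, is a ring closure of an N-acyl nitrile imine to a 1,3,4-oxadiazole. The ring closes through the carbonyl oxygen of the alkoxycarbonyl group on nitrogen, not through that group's alkoxy oxygen.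

The saddle point of this closure and the minima on both sides were optimised at B3LYP-D3(BJ)/def2-SVP in the gas phase. The other levels are single points on those same structures. That leaves two open questions. How high does the saddle point stand above the reactant? How far does that height differ from level to level? Energies are given in electronic energy at B3LYP-D3(BJ)/def2-SVP in the gas phase and a barrier is counted from the reactant at its lowest located minimum, unless something else is named.

Take the shifts ahead of the barriers themselves. Two of the other levels share a name and differ in basis set, and they come one basis set after the other. From B3LYP-D3(BJ)/def2-SVP to M06-2X/6-311+G(d,p)//B3LYP-D3(BJ)/def2-SVP the barrier, counted from the reactant at its lowest located minimum, rises by 1.5 kcal/mol; both barriers are in electronic energy in the gas phase. With the second basis set, from B3LYP-D3(BJ)/def2-SVP to M06-2X/def2-TZVP//B3LYP-D3(BJ)/def2-SVP the barrier, counted from the reactant at its lowest located minimum, rises by 1.9 kcal/mol; both barriers are in electronic energy in the gas phase. The remaining level carries another name: from B3LYP-D3(BJ)/def2-SVP to ωB97X-D/def2-SVP//B3LYP-D3(BJ)/def2-SVP the barrier, counted from the reactant at its lowest located minimum, moves by 0.4 kcal/mol: the two values count as about the same; both barriers are in electronic energy in the gas phase.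

Now the heights themselves, in that same order of levels, with the geometry's own level in front. For the closure of C5-O2, one set of structures, the saddle point and the minima on both sides as optimised at B3LYP-D3(BJ)/def2-SVP, gives a barrier in electronic energy above the reactant at its lowest located minimum in the gas phase of 11.4 kcal/mol at B3LYP-D3(BJ)/def2-SVP, 12.9 kcal/mol at M06-2X/6-311+G(d,p), 13.3 kcal/mol at M06-2X/def2-TZVP and 11.8 kcal/mol at ωB97X-D/def2-SVP.

Now the reaction energies, from the open chain to the ring, in the same order. The step comes out with a reaction energy of -22.0 kcal/mol at B3LYP-D3(BJ)/def2-SVP in the gas phase, in electronic energy, between the reactant and the product, each at its lowest located minimum. Next stands a reaction energy of -27.6 kcal/mol at M06-2X/6-311+G(d,p)//B3LYP-D3(BJ)/def2-SVP in the gas phase, in electronic energy, between the reactant and the product, each at its lowest located minimum. Then comes a reaction energy of -27.3 kcal/mol at M06-2X/def2-TZVP//B3LYP-D3(BJ)/def2-SVP in the gas phase, in electronic energy, between the reactant and the product, each at its lowest located minimum. The remaining value is a reaction energy of -27.8 kcal/mol at ωB97X-D/def2-SVP//B3LYP-D3(BJ)/def2-SVP in the gas phase, in electronic energy, between the reactant and the product, each at its lowest located minimum.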